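Let us put the reaction on the board: `C/[CH:8]=[CH:1]/[CH:9]=[CH2:4].C[C:7](C)=[CH:2]C(=O)C(F)(F)F>>C[C@H:8]1[CH:1]=[CH:9][CH2:4][C@H:2](C(=O)C(F)(F)F)[C:7]1(C)C`. We read the groups on the reacting atoms. C8 carries a methyl group at one end of the chain C8, C1, C9, C4, and C4 at the other end is a methylene end. On the other molecule, C7 carries two methyl groups and C2 carries the trifluoroacetyl group.

The step drawn here, read from left to right, is a Diels-Alder reaction.

C4-C2 forms and C8-C7 forms. C2-C7, C4-C9 and C1-C8 each drop to a single bond, while C9-C1 rises to a double bond. At the transition state the reacting atoms form a ring of six atoms, and its shape is exo.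

What might we anticipate from these structures? The forecaster reasoned that the trifluoromethyl ketone on C2 would pull electron density out of the C2-C7 double bond and help the reaction. It also expected the two methyl groups on C7 to make that carbon hard to reach and, mistakenly, electron-rich; as the beta carbon of the enone, C7 is in fact the electron-poor end of the double bond. The forecaster judged that building C8-C7 between two substituted carbons would be the costliest way to close this ring. It expected a barrier above that of a simple activated alkene. The forecaster reasoned that trading two pi bonds for two sigma bonds would be strongly downhill. It expected the quaternary carbon and the lost conjugation of the enone to moderate that release of energy.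

How high is the climb? What follows is electronic energy at ωB97M-V/def2-TZVP on geometries from B3LYP-D3(BJ)/def2-SVP in the gas phase, with each barrier counted from the separated molecules, wherever nothing else is named. For this saddle point the calculation gives a barrier of 22.9 kcal/mol above the separated molecules, in electronic energy at ωB97M-V/def2-TZVP//B3LYP-D3(BJ)/def2-SVP in the gas phase.

The blind forecast of 23.0 kcal/mol for the barrier in electronic energy above the separated molecules at ωB97M-V/def2-TZVP//B3LYP-D3(BJ)/def2-SVP in the gas phase lies 0.1 kcal/mol over the calculated value and counts as a hit.

Now we walk away from the bare electronic energy. Zero-point energy brings us to a barrier of 25.3 kcal/mol above the separated molecules, in electronic energy with zero-point energy at ωB97M-V/def2-TZVP//B3LYP-D3(BJ)/def2-SVP in the gas phase. Enthalpy is next on the board, with a barrier of 24.2 kcal/mol above the separated molecules, in enthalpy at ωB97M-V/def2-TZVP//B3LYP-D3(BJ)/def2-SVP in the gas phase.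

The free energy of activation is the Gibbs energy of the saddle point minus that of the reactants in their standard state, the quantity that enters a rate constant.

Our first free-energy entry is a barrier of 39.7 kcal/mol above the separated molecules, in free energy (harmonic, 1 atm) at ωB97M-V/def2-TZVP//B3LYP-D3(BJ)/def2-SVP in the gas phase. With the low modes treated and the standard state changed, we reach a barrier of 38.2 kcal/mol above the separated molecules, in free energy (low modes after Grimme, 1 M) at ωB97M-V/def2-TZVP//B3LYP-D3(BJ)/def2-SVP in the gas phase.

We now keep the geometries and change the method. With the saddle point and the minima on both sides kept as optimised at B3LYP-D3(BJ)/def2-SVP, the barrier in electronic energy above the separated molecules in the gas phase comes to 16.1 kcal/mol at B3LYP-D3(BJ)/def2-SVP, 18.1 kcal/mol at M06-2X/6-31G(d), 21.9 kcal/mol at M06-2X/def2-TZVP, 14.7 kcal/mol at PBE0-D3(BJ)/def2-SVP and 22.9 kcal/mol at ωB97M-V/def2-TZVP.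

Beside these we write that the barrier, counted from the separated molecules, rises by 1.5 kcal/mol on the way from the gas phase into the SMD (solvation model based on density) continuum model of toluene, at B3LYP-D3(BJ)/def2-SVP, in electronic energy. Then we add that the barrier, counted from the separated molecules, rises by 1.3 kcal/mol on the way from the gas phase into the SMD (solvation model based on density) continuum model of acetonitrile, at B3LYP-D3(BJ)/def2-SVP, in electronic energy.

Where does the step lead? The path has a reaction energy of -35.9 kcal/mol between the minima at the two ends of the path, in electronic energy at ωB97M-V/def2-TZVP//B3LYP-D3(BJ)/def2-SVP in the gas phase. The two sides also have a reaction energy of -38.8 kcal/mol between the separate, relaxed molecules of the two sides, in electronic energy at ωB97M-V/def2-TZVP//B3LYP-D3(BJ)/def2-SVP in the gas phase.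

The blind forecast of -28.0 kcal/mol for the reaction energy in electronic energy between the separate, relaxed molecules of the two sides at ωB97M-V/def2-TZVP//B3LYP-D3(BJ)/def2-SVP in the gas phase lies 10.8 kcal/mol over the calculated value.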